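`c1ccccc1C(=O)c1cn(cc1)-c1cc(/C=N/O)c([c:9]c1)OC[CH:8]=[CH2:2]`

C2-C9 is the one bond that has to be made in `c1ccccc1C(=O)c1cn(cc1)-c1cc(/C=N/O)c([c:9]c1)OC[CH:8]=[CH2:2]>>c1c(c[c:9]2[CH2:2][CH:8]COc2c1/C=N/O)-n1ccc(c1)C(c1ccccc1)=O`. No bond has to break outright, and C2-C8 drops to a single bond. The step is an attack of an aryl radical on an allyl group that makes a six-membered ring.

What surrounds the reacting atoms? In the reactant, C9 is the ring carbon that carries the unpaired electron and no hydrogen. One ring neighbour of C9 bears the ether oxygen of the allyl group, and the other bears a hydrogen. The oxygen is joined through a methylene group to C8, and C8 is joined to the terminal carbon C2. Further around the benzene ring stand the oxime group, on the carbon beside the one with the ether oxygen, and the pyrrole nitrogen, whose ring carries the benzoyl group. In the product, C8 carries the unpaired electron.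

Two questions are open for the transition state. How close have C2 and C9 come, and how far has C2-C8 stretched?

For the new bond, the saddle point shows C2-C9 at 2.31 Å in the transition structure, set beside C2-C9 of length 1.51 Å at the product end.

The old double bond comes next, and the optimised structures have C2-C8 measuring 1.32 Å at the reactant end of the path, C2-C8 measuring 1.34 Å in the transition state and C2-C8 measuring 1.48 Å at the end of the path.

That leaves the energy: what is the barrier, and how do the two sides of the step compare? For the energies here, the measure is gas-phase electronic energy, from the path's first minimum. The energies and structures were taken from OrbMol v2, a neural network potential. The calculation arrives at a barrier that comes to 7.3 kcal/mol. For the step as a whole, it has a -38.5 kcal/mol reaction energy between the two end minima. One initial conformer underlies the barrier. The potential was built to copy ωB97M-V with def2-TZVPD.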